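`C/[CH:9]=[CH:2]/[CH:3]=[CH:4]/C=O.FC(F)(F)[CH:6]=[O:8]>>C[C@@H:9]1[CH:2]=[CH:3][C@H:4](C=O)[O:8][C@@H:6]1C(F)(F)F`

`CO/[CH:4]=[CH:3]/[CH:2]=[CH:9]/C.FC(F)(F)[CH:6]=[O:8]>>CO[C@H:4]1[CH:3]=[CH:2][C@@H:9](C)[C@@H:6](C(F)(F)F)[O:8]1`

As drawn, from left to right, either reaction is a hetero-Diels-Alder reaction of a diene with a heterodienophile.

Same in both reactions: the partner is trifluoroacetaldehyde, with its carbonyl bond C6-O8 and a trifluoromethyl group on C6, and the diene is the four-carbon chain C9, C2, C3, C4, with double bonds at C9-C2 and C3-C4 and a methyl group on C9. In the formyl member the diene is hexadienal; in the methoxy member it is methoxypentadiene. Two bonds form in each reaction: C9-C6 and C4-O8. No bond breaks. C9-C2 drops to a single bond, C3-C4 drops to a single bond, C6-O8 drops to a single bond, and C2-C3 rises to a double bond. The one changed group stands on C4: the formyl member has a formyl group there, attached through its carbonyl carbon, and the methoxy member has a methoxy group, attached through its oxygen. C4 is a reacting atom, the one that gains the new bond to O8, so the changed group sits directly on the forming ring. Each product is a dihydropyran, a six-membered ring of O8, C4, C3, C2, C9 and C6. C6 keeps the trifluoromethyl group, C9 the methyl group and C4 the changed group. In the methoxy member's product, C4 carries two oxygens.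

No structure is optimised anew for either level: the geometries are those of B3LYP-D3(BJ)/def2-SVP; electronic energy and the gas phase apply to every barrier here; a gap is called only where it is larger than 1.0 kcal/mol; a barrier means, for both members, the height above the separated molecules.

At B3LYP-D3(BJ)/def2-SVP the barrier is 16.4 kcal/mol for the formyl member and 4.5 kcal/mol for the methoxy member; the methoxy member's is the lower by 11.9 kcal/mol.

For the formyl member the barrier at ωB97M-V/def2-TZVP is 22.4 kcal/mol, for the methoxy member it is 10.2 kcal/mol, a gap of 12.2 kcal/mol with the methoxy member as the lower.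

The formyl member's barrier moves by +6.0 kcal/mol from B3LYP-D3(BJ)/def2-SVP to ωB97M-V/def2-TZVP, the methoxy member's by +5.7 kcal/mol; with its sign, as the methoxy member's barrier less the formyl member's, the gap reads -11.9 kcal/mol and then -12.2 kcal/mol: a move of 0.3 kcal/mol.

Across 509 counted pairs of 516 reactions in this class, 5.1 kcal/mol is the median size of a barrier's move and 0.5 kcal/mol that of a gap's; eight of ten gaps move by 0.9 kcal/mol or less; among the 357 pairs with a called gap at B3LYP-D3(BJ)/def2-SVP the order is the same at ωB97M-V/def2-TZVP for 331, the other way round for 1 and too close to call for 25; this pair is one of those counted.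

Where a further pair of the class comes in, the gap at ωB97M-V/def2-TZVP is estimated as the gap at B3LYP-D3(BJ)/def2-SVP, plus or minus 0.9 kcal/mol in eight cases of ten; the barriers themselves move at least twice as far: 5.1 kcal/mol in the median against 0.5 kcal/mol; these numbers leave aside how near either level comes to the truth.

The gap of this pair moves by 0.3 kcal/mol, which lies within the 0.9 kcal/mol that covers eight cases of ten; the pair's order holds: the methoxy member has the lower barrier at B3LYP-D3(BJ)/def2-SVP and at ωB97M-V/def2-TZVP.

How often such an estimate holds was counted on some computed cases of the class; for further cases it may hold less often.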